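The bonds that have to be made and broken stand in the drawing: `CC(C)[C@@H:1]1[C:2](=O)[CH:4]=[C:5]1C(F)(F)F>>CC(C)/[CH:1]=[C:5](/C(F)(F)F)[CH:4]=[C:2]=O`. The step drawn here, read from left to right, is an electrocyclic ring opening of a cyclobutenone to a vinylketene. On the left stands a four-membered carbocycle with a ketone in the ring and one carbon-carbon double bond. Its carbonyl carbon is C2, joined to C1 and C4. C4 carries one hydrogen and is double-bonded to C5, and C5 is bonded to C1. C1 carries the isopropyl group and one hydrogen and is a stereocentre as drawn, while C5 carries the trifluoromethyl group. On the right stands an open-chain molecule with no ring. C2-C1 breaks, and no bond joins two atoms that were apart in the reactant. C5-C1 rises to a double bond, C2-C4 rises to a double bond, and C4-C5 drops to a single bond. On the product side C1 is an alkene carbon bearing the isopropyl group and one hydrogen, and it is no longer a stereocentre. C2 is the central carbon of the ketene unit, doubly bonded to C4 and to oxygen. The C5-C1 double bond is drawn with the isopropyl group and C4 on the same side. The comparison is of electronic energies in the gas phase; by reaction energy is meant the difference between the minima at the two ends of the path; one set of geometries, optimised at B3LYP-D3(BJ)/def2-SVP, serves both levels. From M06-2X/def2-TZVP to ωB97M-V/def2-TZVP this step's reaction energy goes from -7.0 kcal/mol to -4.3 kcal/mol: the reaction energy shifts by +2.7 kcal/mol. For this class (127 counted steps), the median shift is +2.6 kcal/mol and eight of ten fall between +2.1 kcal/mol and +3.4 kcal/mol; this step is among those counted and lies inside that span. For a further step of this class, the class's rule gives its reaction energy at ωB97M-V/def2-TZVP as the one at M06-2X/def2-TZVP plus 2.6 kcal/mol, usually to within 0.8 kcal/mol (how far the span above reaches from its median); it is the shift's spread that the margin measures: how near either level comes to the true value is another matter. This step by the rule: -7.0 kcal/mol plus 2.6 kcal/mol comes to -4.4 kcal/mol, where ωB97M-V/def2-TZVP gives -4.3 kcal/mol; 0.1 kcal/mol apart, inside the margin.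

How often such an estimate holds was counted on some computed cases of the class; for further cases it may hold less often.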